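`O=[N+]([O-])/[CH:9]=[CH:3]/[CH:4]=[CH2:8].O=C1OC(=O)[CH:2]=[CH:5]1`

Student: When a paper quotes a barrier for this cycloaddition, how far does the number depend on the level that is named beside it?

Tutor: Start with the ring of atoms in which the bonds change. At the saddle point the reacting atoms C8, C4, C3, C9, C2 and C5 form a ring of six, and the approach is exo. Four of these atoms come from the diene `O=[N+]([O-])/[CH:9]=[CH:3]/[CH:4]=[CH2:8]`, which carries a nitro group on C9. The other two, C2 and C5, are the alkene carbons of the cyclic anhydride `O=C1OC(=O)[CH:2]=[CH:5]1`. Read the changes off the drawings. C8-C5 forms and C9-C2 forms, two new bonds that tie the two molecules into `O=C1OC(=O)[C@@H:2]2[C@@H:9]([N+](=O)[O-])[CH:3]=[CH:4][CH2:8][C@H:5]12`. C8-C4 drops to a single bond, C3-C9 drops to a single bond, and C5-C2 drops to a single bond. C4-C3 rises to a double bond.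

The two ends of the diene differ: C9 bears the nitro group, C8 is a plain methylene end. That is what the structures tell us. How high is the saddle point above the two separate molecules, and what does each level make of it?

Before any energy, the convention: energies are given in electronic energy at B3LYP-D3(BJ)/def2-SVP in the gas phase, unless something else is named, and a barrier is counted from the separated molecules. The saddle point and the minima on both sides were optimised at that level, and every other level is a single point on those same structures.

At the geometry's own level, the calculation finds a barrier in electronic energy above the separated molecules at B3LYP-D3(BJ)/def2-SVP in the gas phase that comes to 11.5 kcal/mol. The product side of the step comes out with a -45.7 kcal/mol reaction energy in electronic energy between the separate, relaxed molecules of the two sides at B3LYP-D3(BJ)/def2-SVP in the gas phase.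

Now keep the name of the method and change the basis set. The result is a barrier in electronic energy above the separated molecules at B3LYP-D3(BJ)/def2-TZVP//B3LYP-D3(BJ)/def2-SVP in the gas phase that comes to 16.0 kcal/mol. Against the starting level, in electronic energy in the gas phase, the change from B3LYP-D3(BJ)/def2-SVP to B3LYP-D3(BJ)/def2-TZVP//B3LYP-D3(BJ)/def2-SVP raises the barrier, counted from the separated molecules, by 4.5 kcal/mol. For the whole step this level has a -36.5 kcal/mol reaction energy in electronic energy between the separate, relaxed molecules of the two sides at B3LYP-D3(BJ)/def2-TZVP//B3LYP-D3(BJ)/def2-SVP in the gas phase.

Then comes the third level of the set. Here the computed value is a barrier in electronic energy above the separated molecules at M06-2X/def2-TZVP//B3LYP-D3(BJ)/def2-SVP in the gas phase that comes to 18.1 kcal/mol. The step as a whole is given a -44.2 kcal/mol reaction energy in electronic energy between the separate, relaxed molecules of the two sides at M06-2X/def2-TZVP//B3LYP-D3(BJ)/def2-SVP in the gas phase. As for the distance from the geometry's own level, in electronic energy in the gas phase, the change from B3LYP-D3(BJ)/def2-SVP to M06-2X/def2-TZVP//B3LYP-D3(BJ)/def2-SVP raises the barrier, counted from the separated molecules, by 6.6 kcal/mol.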